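`C[N+:4](=[CH2:9])[CH2-:3].Clc1cccc([C:8]#[CH:6])c1`

The ring in which the bonds change holds five atoms, C3, N4, C9, C6 and C8, and the step that closes it is drawn as `C[N+:4](=[CH2:9])[CH2-:3].Clc1cccc([C:8]#[CH:6])c1>>C[N:4]1[CH2:9][CH:6]=[C:8](c2cccc(Cl)c2)[CH2:3]1`. The step drawn here, read from left to right, is a 1,3-dipolar cycloaddition of an azomethine ylide to an alkyne. The azomethine ylide `C[N+:4](=[CH2:9])[CH2-:3]` supplies three of these atoms: N4, which carries a methyl group and a formal positive charge, C9, a methylene end joined to N4 by a double bond, and C3, a methylene end with a formal negative charge. Apart from the placing of the double bond and the charges, the two carbon ends of the ylide are alike as drawn, each with two hydrogens. The alkyne `Clc1cccc([C:8]#[CH:6])c1` supplies the other two atoms, and its ends differ: C6 carries a hydrogen, while C8 carries the aryl ring that bears the chlorine. The product `C[N:4]1[CH2:9][CH:6]=[C:8](c2cccc(Cl)c2)[CH2:3]1` shows what must happen to the bonds. C9-C6 and C3-C8 are the two new bonds, so C9 ends up joined to the hydrogen-bearing C6 and C3 to the aryl-bearing C8. C9-N4 drops to a single bond. The triple bond between C6 and C8 is drawn as a double bond in the product ring, and both formal charges are gone, with N4 neutral and still bearing its methyl group. The five-membered ring of the product contains one nitrogen and four carbons.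

The drawing leaves the energies open, and the calculation has to supply them. In what follows, the level is B3LYP-D3(BJ)/def2-SVP in the gas phase and the energies are given in electronic energy, unless something else is named; a barrier is counted from the complex of the two partners. Throughout, the bond orders are of Wiberg's kind, in the IAO basis and the charges are IAO charges. Where on the path does the transition state lie? The transition state lies at 17% of the stretch of the path in which the bonds change. The atoms to look at there are C9 and C6, and C3 and C8. 17% into the stretch of the path in which the bonds change, the electronic energy at B3LYP-D3(BJ)/def2-SVP in the gas phase stands at 1.4 kcal/mol above the complex of the two partners; C9-C6 is 2.47 Å long (bond order 0.21), C3-C8 is 2.67 Å long (0.13). How high does the barrier come out? The calculation gives a barrier of 1.4 kcal/mol in electronic energy above the complex of the two partners at B3LYP-D3(BJ)/def2-SVP in the gas phase, beside a barrier of 2.8 kcal/mol in electronic energy above the complex of the two partners at ωB97M-V/def2-TZVP//B3LYP-D3(BJ)/def2-SVP in the gas phase. How far have the two forming bonds come at the transition state? Early or late is judged here by the bond orders: on average the two forming bonds have come 14% of their way at the transition state (early under 40%, late over 60%), which makes it early; the place on the way, in per cent of the stretch, is a second measure. The path runs in one stage. Then the bonds to look at are C9-C6 and C3-C8 once more. 75% into the stretch of the path in which the bonds change, the electronic energy at B3LYP-D3(BJ)/def2-SVP in the gas phase stands at 39.3 kcal/mol below the complex of the two partners; C9-C6 is 1.67 Å long (bond order 0.91), C3-C8 is 1.97 Å long (0.72). At 75% of that stretch the path is not yet at its end: the energy there lies 41.4 kcal/mol above the minimum at the product end of the path. The step has a reaction energy of -80.7 kcal/mol in electronic energy between the minima at the two ends of the path at B3LYP-D3(BJ)/def2-SVP in the gas phase.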